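`CC(C)[C:6]#[N+:7][N-:8][CH:1]=[CH2:4]`

The bonds to be made and broken lie along the chain C6, N7, N8, C1, C4 in `CC(C)[C:6]#[N+:7][N-:8][CH:1]=[CH2:4]>>CC(C)[C:6]1=[N:7][N:8]=[CH:1][CH2:4]1`. The step drawn here, read from left to right, is a 1,5-electrocyclisation of an N-vinyl nitrile imine.

The reactant is an open chain of these five atoms, with an isopropyl group at one end. C6 carries that group and a triple bond to N7. N7 bears the formal plus charge, and its neighbour N8 bears the formal minus charge. A single bond joins N7 to N8, and another single bond joins N8 to C1. C1 is the inner carbon of the vinyl group: it bears one hydrogen and a double bond to C4. C4 is the methylene end of that vinyl group, with two hydrogens. The two ends of the chain, C6 and C4, share no bond in the reactant.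

One new bond has to be made: C6-C4 forms between the two ends of the chain. The remaining changes lie in bonds that are already there. C1-C4 drops to a single bond. N8-C1 rises to a double bond. C6-N7, a triple bond in the reactant, is drawn as a double bond in the product. The bond between N7 and N8 is drawn single on both sides, and no bond is drawn as broken outright.

The product is a neutral five-membered ring, closed by the new C6-C4 bond. Its two double bonds are C6-N7 and N8-C1. C4 is now a ring methylene between C1 and C6, C1 keeps its one hydrogen, and C6 keeps the isopropyl group. N7 and N8 bear no hydrogen and no formal charge.

B3LYP-D3(BJ)/def2-SVP for energies, geometries and harmonic frequencies alike, an ideal gas at 298.15 K and 1 atm; in this class one molecule passes through the saddle point, and barriers count from the reactant at its lowest located minimum. Added here are the changes in zero-point energy and thermal enthalpy and the entropy term, which is minus the temperature times the change in entropy. A correction of +0.5 kcal/mol leads from 17.5 kcal/mol in electronic energy to 18.0 kcal/mol in free energy. One molecule keeps its translation and nearly all its rotation: the entropy term alone comes to +2.1 kcal/mol. Over 99 counted reactions of the class: a median of +0.7 kcal/mol, -0.1 kcal/mol to +1.2 kcal/mol for four in five; here it lies inside that range. For a further reaction of the class: its electronic barrier plus 0.7 kcal/mol, margin 0.8 kcal/mol: enough in at least four of five counted reactions. 17.5 kcal/mol plus 0.7 kcal/mol makes 18.2 kcal/mol; computed: 18.0 kcal/mol; the gap, 0.2 kcal/mol, lies inside the margin.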